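`Cc1cccc[c:2]1[O:3]/[C:4](C)=[N:7]/C`

The bonds to account for are C2-N7, which has to be made, and C2-O3, which has to be broken, in the reaction `Cc1cccc[c:2]1[O:3]/[C:4](C)=[N:7]/C>>Cc1cccc[c:2]1[N:7](C)[C:4](C)=[O:3]`.

As drawn, from left to right, this step is a Chapman rearrangement.

What is the molecule on the left? It is an imidate. A benzene ring carries O3 at C2 and a methyl group on the neighbouring ring carbon. O3 links the ring to C4. C4 bears a methyl group and is double-bonded to N7, and N7 carries a methyl group of its own.

What is the molecule on the right? It is an amide. C2 now carries N7 in the place of O3. N7 has three carbon neighbours: C2, C4 and its methyl group. C4 has a double bond to O3, and its remaining neighbours are N7 and a methyl group.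

How do the four reacting atoms connect on each side? On the left they form the chain C2, O3, C4, N7, with C2 and N7 at its two ends. On the right the chain runs C2, N7, C4, O3, and O3 stands at its end. C2 passes from O3 to N7, and both of these atoms are neighbours of C4 on each side.

What becomes of the links to C4? O3-C4 rises to a double bond, and C4-N7 drops to a single bond.

Electronic energies in the gas phase are used throughout; the geometries come from B3LYP-D3(BJ)/def2-SVP and stay the same at both levels; reaction energies are differences between the reactant and the product, each at its lowest located minimum. This step's reaction energy reads -18.3 kcal/mol at B3LYP/def2-SVP and -20.8 kcal/mol at B3LYP-D3(BJ)/def2-SVP; the shift is -2.5 kcal/mol. For this class (151 counted steps), the shift has a median of -2.4 kcal/mol, eight of ten from -3.4 kcal/mol to -1.7 kcal/mol; this step is among those counted and lies inside that span. For a further step of this class, take 2.4 kcal/mol off its reaction energy at B3LYP/def2-SVP to estimate the one at B3LYP-D3(BJ)/def2-SVP, usually to within 1.0 kcal/mol, as far as that span reaches from the median; the margin tells how well the one level can stand in for the other in this class, not how accurate either is. On this step: -18.3 kcal/mol less 2.4 kcal/mol gives -20.7 kcal/mol; the value computed at B3LYP-D3(BJ)/def2-SVP is -20.8 kcal/mol, a gap of 0.1 kcal/mol, inside the margin.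

How often such an estimate holds was counted on some computed cases of the class; for further cases it may hold less often.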